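Notes to self on this pair, the bromo member first and the phenyl member second: `C[C:3]1=[C:10](Br)[C@@H:9]2[O:11][C:7](=O)[C@@:5]1(Cl)[CH:4]=[CH:1]2>>O=[C:7]=[O:11].C[c:3]1[c:5](Cl)[cH:4][cH:1][cH:9][c:10]1Br` and `C[C:3]1=[C:10](c2ccccc2)[C@H:9]2[O:11][C:7](=O)[C@:5]1(Cl)[CH:4]=[CH:1]2>>O=[C:7]=[O:11].C[c:3]1[c:5](Cl)[cH:4][cH:1][cH:9][c:10]1-c1ccccc1`.

Taken from left to right as drawn, the one reaction is a retro-Diels-Alder loss of carbon dioxide from the bicyclic adduct of a 2-pyrone and an alkyne and so is the other.

Same in both: one bicyclic molecule on the left-hand side, two molecules on the right-hand side. On the left, the bridgeheads C5 and C9 are joined by three two-atom bridges: C3 and C10, C4 and C1, C7 and O11. On the right stand carbon dioxide and a benzene ring carrying a methyl group on C3, a chlorine on C5 and the varied group on C10.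

Gone on the right-hand side: C5-C7 and C9-O11, the two bonds that break. Neither member has a bond on the right between atoms that are unbonded on the left. C7 and O11 now belong to carbon dioxide, where O11-C7 rises to a double bond. The six carbons C3, C5, C4, C1, C9 and C10 make up the benzene ring. On the left, the same ring path has double bonds at C3-C10 and C4-C1 and single bonds at C5-C4, C5-C3, C1-C9 and C9-C10.

The one changed group: a bromine atom on C10 in the bromo member, a phenyl ring on C10 in the phenyl member. On the left-hand side, C10 is bonded to C9, so the group sits next to an atom that has a breaking bond, and C10 is two bonds from C5. On the right-hand side, the group is on the ring at C10, between C3 and C9.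

Only the medium changes; the reaction energies stay electronic and at B3LYP-D3(BJ)/def2-SVP; reaction energies are ranked with their signs, the more negative being the lower, and not ranked at 1.0 kcal/mol or less apart; right-hand side less left-hand side, taken between the separate, relaxed molecules of the two sides: that is either member's reaction energy; the structures of reactants and products were optimised once, in the gas phase, and both media use them.

The bromo member's reaction energy in the gas phase amounts to -49.9 kcal/mol, the phenyl member's to -47.4 kcal/mol: the bromo member is lower in reaction energy by 2.5 kcal/mol.

In a conductor-like polarizable continuum model of acetonitrile, -47.0 kcal/mol is computed as the reaction energy of the bromo member, -44.3 kcal/mol as that of the phenyl member; the difference comes to 2.7 kcal/mol, and the lower value belongs to the bromo member.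

Subtracting the bromo member's reaction energy from the phenyl member's gives the energy of a formal exchange: the phenyl member's reaction forwards, the bromo member's backwards.

As the medium changes, the bromo member's reaction energy shifts by +2.9 kcal/mol, the phenyl member's by +3.1 kcal/mol; the difference reads +2.5 kcal/mol in the gas phase and +2.7 kcal/mol in the conductor-like model of acetonitrile and so changes by 0.2 kcal/mol.

The count for this class covers 326 pairs built from 245 reactions: this change of medium shifts a reaction energy by 3.1 kcal/mol and the difference within a pair by 0.3 kcal/mol, median sizes; in eight pairs out of ten the difference changes by at most 0.5 kcal/mol; a lower member is named in the gas phase in 247 pairs; in the conductor-like model of acetonitrile that member stays lower in 234, gives way in none, and the call is too close in 13; this pair is part of that count.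

Looking ahead to the next pair of this class, no correction is applied: the difference in the gas phase is taken over in the conductor-like model of acetonitrile, and eight times out of ten that misses by 0.5 kcal/mol or less; of the 247 ranked pairs the ranking survives in 234; the 0.3 kcal/mol of a difference compares with 3.1 kcal/mol for a reaction energy on its own: at least double; what is measured is the change of medium, not the error of the continuum model.

In this pair the difference changes by 0.2 kcal/mol, within the rule's 0.5 kcal/mol; in the gas phase as in the conductor-like model of acetonitrile, the lower reaction energy belongs to the bromo member.

How often such an estimate holds was counted on some computed cases of the class; for further cases it may hold less often.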